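How high is the barrier for this step? I begin with the drawing.

Here is the step: `N#Cc1ccc(-c2nc3sc(Cl)cn3c2[CH:5]=[O:6])cc1.[RuH:4]<-1<-2<-3<-4<-5<-6(<-[c]7([cH]1[c]2(C)[cH]3[c]5(C)[cH]74)C)[N](CC[NH2:1]6)S(=O)(=O)C>>N#Cc1ccc(-c2nc3sc(Cl)cn3c2[CH2:5][OH:6])cc1.[Ru:4]<-1<-2<-3<-4<-56([N](CC[NH:1]6)S(=O)(C)=O)<-[c]6([cH]5[c]4(C)[cH]3[c]1([cH]26)C)C`

What happens here is the reduction of a carbonyl group by a ruthenium hydride and the amine bound beside it. I look at the metal first. Arrows in the drawing mark ligand atoms that lend electrons to the metal, and neighbouring carbons with arrows are held side-on as one unit. The origin of the energies and coordinates is a neural network potential, OrbMol v2.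

The ligands on Ru4 at the start include mesitylene and a mesylated ethylenediamine. I go round Ru4 atom by atom. Ru4 carries the hydrogen H4 directly. The amine nitrogen N1 is bonded to Ru4 and carries H1. A chain of carbons joins N1 to the second nitrogen, which holds the methylsulfonyl group and is bonded to the metal too. The ring ligand bears its methyl groups on alternating carbons.

The other partner is an aldehyde. C5 carries O6 and its own hydrogen, and it sits on a fused pair of rings with sulfur and nitrogen among the ring atoms. Chlorine sits on the ring that holds the sulfur. A cyanophenyl group sits on the same ring as C5, on the neighbouring carbon.

By the drawing, C5-H4 and O6-H1 form, and Ru4-H4 and N1-H1 break. The two molecules make up one complex at the start and at the end.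

The drawing leaves things open. Do H4 and H1 move in step, or does one lead? Which way does the aromatic ring on C5 face? Does the path stop at an intermediate on the way? How far does the end lie from the start?

I turn to the shape at the three points. Bond lengths at the start and the end are left out, as too few were checked. I take the bonds around H4 first. Ru4-H4 is 2.03 Å in the transition state, and at the transition state C5-H4 measures 1.18 Å. Then come the bonds around H1. At the transition state N1-H1 reads 1.13 Å, and O6-H1 is 1.41 Å at the saddle point. Now I can settle the order of the hydrogens. At this saddle point the hydride is already across and the proton is in motion. Two heavy-atom bonds remain to read. At the transition state O6-C5 is 1.33 Å, and at the transition state Ru4-N1 reads 2.10 Å. The angles at the moving hydrogens come next. The angle Ru4-H4-C5 measures 148° at the saddle point, and the angle N1-H1-O6 measures 168° at the transition state. In the arrangement computed, the aromatic ring on C5 points away from the ring ligand of Ru4. The path runs through to the alcohol, and it is less sure that no ion pair, with the hydride alone moved, lies on the way behind a saddle point of its own.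

OrbMol v2 aims to copy ωB97M-V with def2-TZVPD. Now I can turn to the energies. The measure is gas-phase electronic energy, from the starting minimum; a small network taught on like steps at ωB97M-V/def2-TZVPD adjusted the electronic energies and left the geometries unchanged. The step has to pass a 14.7 kcal/mol barrier. A single conformer and arrangement of the partners was followed, and a lower one may exist. The end lies at 0.8 kcal/mol against the start, which counts as level. Electronic energies contain no zero-point energy, while a hydrogen moves in this step. I stop here, with these points in hand. Only this step of the cycle was computed.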